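What barrier and what transition state belong to the step drawn below, and how does a forecast made from the structures alone compare with the calculation? The forecaster could see the drawn reaction: `CC(C)(OC(F)(F)F)[CH:5]=[O+:8][BH3-:7]>>CC(C)(OC(F)(F)F)[CH2:5][O:8][BH2:7]`. It could also see which bonds change, the level and the medium, but it could see no number from the calculation.

The step drawn here, read from left to right, is a hydride shift from boron to carbon in the Lewis adduct of a borane and a carbonyl compound.

In the structure on the left, B7 carries H7 and is bound to O8, and O8 is double-bonded to C5. O8 bears a formal positive charge and B7 a formal negative charge. C5 carries one further hydrogen and is joined to a quaternary carbon, which bears two methyl groups and a trifluoromethoxy group. In the structure on the right, the former H7 stands on C5 and no formal charges remain. So B7-H7 breaks, H7-C5 forms and C5-O8 drops to a single bond.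

The forecaster reasoned that boron on O8 would leave C5 strongly electron-poor. It expected the trifluoromethoxy group to make C5 more electrophilic still. That group should slightly lower the barrier relative to a simple alkyl aldehyde. The quaternary carbon should matter little to a hydride arriving from a boron already held on the oxygen. The hydride would still have to swing across from B7 to C5, and that passage should cost some energy. The forecaster guessed a figure for the barrier above the complex on this reasoning.

The product should be much more stable than the charge-separated complex, so the forecaster expected a strongly exothermic step. The forecaster concluded that the transition state should therefore resemble the reactant. It expected B7-H7 to be stretched only somewhat from its normal length, and it expected H7-C5 to be still long. The forecaster concluded that the transition state would be early.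

Now to the calculation. On the energies, the level is PBE0-D3(BJ)/def2-TZVP//B3LYP-D3(BJ)/def2-SVP in the gas phase and the energies are given in electronic energy, unless something else is named; a barrier is counted from the minimum at the reactant end of the path. The two ends of the path are separated by a -42.0 kcal/mol reaction energy in electronic energy between the minima at the two ends of the path at PBE0-D3(BJ)/def2-TZVP//B3LYP-D3(BJ)/def2-SVP in the gas phase. Next comes the height of the saddle point. Keeping the structures of the saddle point and of the minima on both sides as B3LYP-D3(BJ)/def2-SVP gave them, the barrier in electronic energy above the minimum at the reactant end of the path in the gas phase is 14.0 kcal/mol at B3LYP-D3(BJ)/def2-SVP, 13.2 kcal/mol at B3LYP-D3(BJ)/def2-TZVP, 12.5 kcal/mol at M06-2X/def2-TZVP, 12.3 kcal/mol at ωB97X-D/6-311+G(d,p) and 12.1 kcal/mol at PBE0-D3(BJ)/def2-TZVP. The blind forecast of 8.0 kcal/mol for the barrier in electronic energy above the minimum at the reactant end of the path at PBE0-D3(BJ)/def2-TZVP//B3LYP-D3(BJ)/def2-SVP in the gas phase was 4.1 kcal/mol too low.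

The structure of the saddle point comes next. It has a single imaginary frequency of 274i cm-1. Of the stretching of the two forming and breaking bonds in the imaginary mode, H7-C5 makes up 99%, and of the stretching of the two forming and breaking bonds in the imaginary mode, B7-H7 makes up 1%. The optimised structures have B7-H7 at 1.22 Å at the reactant end of the path and B7-H7 at 1.24 Å at the transition state. The forecast of 1.32 Å for B7-H7 was 0.08 Å too long, which counts as a hit. On the carbon side, the path ends with H7-C5 at 1.10 Å at the product end of the path, and the saddle point has H7-C5 at 2.10 Å at the transition state. The forecast of 1.50 Å for H7-C5 was 0.60 Å too short.

What remains is the look of the transition state, and for this, the bond orders are of Wiberg's kind, in the IAO basis and the charges are IAO charges, at B3LYP-D3(BJ)/def2-SVP. The two bonds to the moving hydrogen show an H7-C5 bond order of 0.06 at the transition state and a B7-H7 bond order of 0.88. The two bonds around O8 show a C5-O8 bond order of 1.57 and a B7-O8 bond order of 0.51. The boron atom carries -0.25 e on B7 at the reactant end of the path and -0.19 e on B7 at the transition state. H7-C5 stands at 6% of its change in bond order, and B7-H7 stands at 10% of its change in bond order. On average the two forming and breaking bonds stand at 8% of their change in bond order. At the transition state, B7-H7 and H7-C5 are about equally far along, and the path has a synchronicity of 0.76 at the transition state. Along the path the bonds change in one stage. The blind forecast that the transition state would be early holds: this is an early transition state.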